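I begin with what the forecaster had. It saw no number of the calculation. It had the structures, the bonds that change, the level and the medium.

The step is `[c:5]1(nc(ncc1)NCCCNc1c2c(ncc1)cc(Cl)cc2)[Cl:9].c1[n-:2]ccc1>>C(CCNc1n[c:5](-[n:2]2cccc2)ccn1)Nc1c2c(cc(Cl)cc2)ncc1.[Cl-:9]`. I read the drawing. The substrate carries Cl9 on C5, in a six-membered ring with two nitrogens. A chain of three methylene units, with an amine nitrogen at each end, joins that ring to the fused rings. The chlorine on the fused rings stays in place. The pyrrolide is a five-membered ring, and N2 bears the formal negative charge. C5-N2 forms. C5-Cl9 breaks. Chloride is the second product.

In kind, the step is an attack by an anionic nucleophile on a halogen-bearing aromatic carbon.

Now the forecast, step by step. The forecaster judged pyrrolide more basic than chloride. It expected a clearly exothermic step for that reason. It expected an early but tight transition state. The forecaster pictured the forming C5-N2 bond as long there against its final length. The forecaster reasoned that C5-Cl9 should stretch as well, since the leaving group should begin to depart as the nucleophile arrives.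

The barrier was its last question. The forecaster thought the two amine hydrogens of the linker would bind the anion strongly. It reasoned that the anion would have to give up part of that binding to reach C5. The amino group should make the ring a poorer electrophile. The pyrrolide should be a stabilised nucleophile. The forecaster concluded with one figure for the barrier and one length for each changing bond.

I turn to the calculation.

The origin of both geometries and energies is OrbMol v2 (a neural network potential). For all that comes next, the zero is the partners' complex, in gas-phase electronic energy.

Height comes first. I write down a barrier that comes to 8.2 kcal/mol. The blind forecast of 14.0 kcal/mol for the barrier lies 5.8 kcal/mol over the calculated value. The barrier starts from one arrangement and conformer of the partners, and a lower one may exist.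

I commit to that and take the energy balance. This step has a reaction energy of -44.0 kcal/mol from the first minimum to the last, with the products together as one complex.

Now the saddle point itself. Wiberg bond orders and charges are those of GFN2-xTB. I note a C5-N2 bond order of 0.38 at the transition state, beside a C5-Cl9 bond order of 0.89.

What about charge between the partners? The pyrrolide has given up electron density at the transition state, and the substrate has taken up electron density at the saddle point.

The forming bond is next. I note C5-N2 of length 1.39 Å at the product end of the path. I set beside it a C5-N2 distance of 2.01 Å in the transition state. The forecast of 1.97 Å for C5-N2 is 0.04 Å shorter than the calculated value.

The breaking bond remains. I note C5-Cl9 of length 1.73 Å at the start of the path. I set beside it a C5-Cl9 distance of 1.78 Å in the transition structure. The forecast of 1.93 Å for C5-Cl9 is 0.15 Å longer than the calculated value. The potential stands in for ωB97M-V/def2-TZVPD. To match DFT on similar steps, the energy of the saddle point was lowered by three tenths of a kcal/mol.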